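`N#Cc1cccc([C@@H:3]2[CH:5]=[CH:4][CH2:1][S:8]2(=O)=O)c1>>N#Cc1cccc(/[CH:3]=[CH:5]/[CH:4]=[CH2:1])c1.O=[S:8]=O`

`CC(C)(C)[C@@H:3]1[CH:5]=[CH:4][CH2:1][S:8]1(=O)=O>>CC(C)(C)/[CH:3]=[CH:5]/[CH:4]=[CH2:1].O=[S:8]=O`

As drawn, from left to right, either reaction is a cheletropic loss of sulfur dioxide from a 3-sulfolene to a diene.

One group is changed between the two structures: the substituent on C3, a 3-cyanophenyl group in the 3-cyanophenyl member and a tert-butyl group in the tert-butyl member. Each reactant is a five-membered ring of four carbons and one sulfur, with two oxygens on the sulfur. Around that ring, S8 is bonded to C3 and to C1, C3 is bonded to C5, C5 is joined to C4 by the one carbon-carbon double bond, and C4 is bonded to C1, a methylene carbon. C3 also bears one hydrogen and is a stereocentre as drawn. In both reactions C3-S8 breaks and C1-S8 breaks, so S8 leaves the ring with its two oxygens. C3-C5 rises to a double bond, C4-C1 rises to a double bond, and C5-C4 drops to a single bond. The changed group sits on a reacting atom, C3, which gives up its bond to S8. In the 3-cyanophenyl member C3 is joined to a carbon of a benzene ring, and the cyano group stands meta to that carbon, further off from the reacting atoms. In the tert-butyl member C3 is joined to a quaternary carbon that carries three methyl groups. Each reaction gives two products: sulfur dioxide and an open-chain diene whose four-carbon chain runs C1, C4, C5, C3, with C1 as the terminal methylene carbon and the changed group on C3 at the other end.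

Which barrier is the lower is said only for gaps over 1.0 kcal/mol; no structure is optimised anew for the other kind of energy: geometries and harmonic frequencies are those of B3LYP-D3(BJ)/def2-SVP; both members' barriers are counted from the reactant at its lowest located minimum; all barriers here come from one level, B3LYP-D3(BJ)/def2-SVP, in the gas phase; a zero-point-corrected energy holds the electronic energy and the zero-point energy of the harmonic vibrations.

For the 3-cyanophenyl member the barrier in electronic energy is 16.2 kcal/mol, for the tert-butyl member it is 18.3 kcal/mol; the 3-cyanophenyl member's is the lower by 2.1 kcal/mol.

In the zero-point-corrected energy, the 3-cyanophenyl member has a barrier of 14.3 kcal/mol and the tert-butyl member one of 16.2 kcal/mol: the 3-cyanophenyl member has the lower one, by 1.9 kcal/mol.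

With the change of the kind of energy the 3-cyanophenyl member's barrier moves by -1.9 kcal/mol and the tert-butyl member's by -2.1 kcal/mol; with its sign, as the tert-butyl member's barrier less the 3-cyanophenyl member's, the gap reads +2.1 kcal/mol and then +1.9 kcal/mol: a move of 0.2 kcal/mol.

For the 397 pairs counted in this class, which 293 reactions make up, 1.9 kcal/mol is the median size of a barrier's move and 0.2 kcal/mol that of a gap's; eight of ten gaps move by 0.3 kcal/mol or less; counted over the 225 pairs whose gap is called in electronic energy: the same order in the zero-point-corrected energy in 211, the other order in none, too close to call in 14; the count holds this pair too.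

If a further pair of this class is in question, the gap in electronic energy stands for the gap in the zero-point-corrected energy, give or take 0.3 kcal/mol in eight cases of ten; against a gap's 0.2 kcal/mol, a barrier's own median move is 1.9 kcal/mol: twice as much or more; how true the harmonic treatment is lies outside these numbers.

Worked on this pair: a move of 0.2 kcal/mol, within the 0.3 kcal/mol that eight of ten keep; the pair's order holds: the 3-cyanophenyl member has the lower barrier in electronic energy and in the zero-point-corrected energy.

How often such an estimate holds was counted on some computed cases of the class; for further cases it may hold less often.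

Outside that comparison, on the same geometries, the more reliable ωB97M-V/def2-TZVP gives electronic barriers of 29.8 kcal/mol for the 3-cyanophenyl member and 31.0 kcal/mol for the tert-butyl member.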